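`C/[C:8]([CH3:7])=[S+:1]/[C-:5]1CCCCC1`

Start with what is drawn on the left. S1 carries a formal plus charge and is doubly bound to C8. C8 bears two methyl groups, and one of them is C7, which holds H7. S1 is also joined to C5, which carries the formal minus charge and is a member of a cyclohexane ring. The reaction as drawn is `C/[C:8]([CH3:7])=[S+:1]/[C-:5]1CCCCC1>>C[C:8](=[CH2:7])[S:1][CH:5]1CCCCC1`. The step drawn here, read from left to right, is a 1,4-shift of a hydrogen in a thiocarbonyl ylide, from an alkyl group on one ylide carbon to the other ylide carbon, giving a vinyl sulfide. This is one of two possible 1,4-hydrogen shifts of this thiocarbonyl ylide, and the other was not computed.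

On the page the change is simple. The H7-C7 bond breaks, the H7-C5 bond forms, C7-C8 rises to a double bond, and S1-C8 drops to a single bond.

The forecaster pictured a proton moving from a weakly acidic methyl group to a strongly basic carbanion. It reasoned that the geometry should be favourable. It argued that charge should be annihilated along the path. It expected the cyclohexane ring to shield the lone pair in part. The out-of-plane bend of the methyl hydrogen should raise the cost somewhat. For the overall energy change, the forecaster pictured separated charges on adjacent atoms held in a weak carbon-sulfur pi bond. It expected the ordinary double bond, single bond and sulfur lone pair of the product to be much more stable. It guessed at a strongly downhill step.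

Now to the calculation. The level is ωB97M-V/def2-TZVP//B3LYP-D3(BJ)/def2-SVP in the gas phase and the energies are given in electronic energy, unless something else is named; a barrier is counted from the reactant at its lowest located minimum. The plain starting figure for this hydrogen shift is a 17.7 kcal/mol barrier in electronic energy above the reactant at its lowest located minimum at ωB97M-V/def2-TZVP//B3LYP-D3(BJ)/def2-SVP in the gas phase. The blind forecast of 18.0 kcal/mol for the barrier in electronic energy above the reactant at its lowest located minimum at ωB97M-V/def2-TZVP//B3LYP-D3(BJ)/def2-SVP in the gas phase was 0.3 kcal/mol too high, which counts as a hit.

A chemist planning a reaction seldom stops at that one figure, so take the other kinds of energy in turn. Next comes a 15.4 kcal/mol barrier in electronic energy with zero-point energy above the reactant at its lowest located minimum at ωB97M-V/def2-TZVP//B3LYP-D3(BJ)/def2-SVP in the gas phase. Checked at the geometry level, going from electronic energy to electronic energy with zero-point energy at B3LYP-D3(BJ)/def2-SVP in the gas phase lowers the barrier, counted from the reactant at its lowest located minimum, by 2.3 kcal/mol.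

The enthalpy of activation is the heat content of the transition state minus that of the reactant, with vibrational and thermal energy counted in. For this step the calculation arrives at a 14.7 kcal/mol barrier in enthalpy above the reactant at its lowest located minimum at ωB97M-V/def2-TZVP//B3LYP-D3(BJ)/def2-SVP in the gas phase.

The figure after that is a 16.5 kcal/mol barrier in free energy (harmonic, 1 atm) above the reactant at its lowest located minimum at ωB97M-V/def2-TZVP//B3LYP-D3(BJ)/def2-SVP in the gas phase. Changing the standard state gives a 16.5 kcal/mol barrier in free energy (harmonic, 1 M) above the reactant at its lowest located minimum at ωB97M-V/def2-TZVP//B3LYP-D3(BJ)/def2-SVP in the gas phase. The Grimme treatment of the low modes brings a 16.1 kcal/mol barrier in free energy (low modes after Grimme, 1 atm) above the reactant at its lowest located minimum at ωB97M-V/def2-TZVP//B3LYP-D3(BJ)/def2-SVP in the gas phase. With that treatment and the molar standard state, the figure is a 16.1 kcal/mol barrier in free energy (low modes after Grimme, 1 M) above the reactant at its lowest located minimum at ωB97M-V/def2-TZVP//B3LYP-D3(BJ)/def2-SVP in the gas phase.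

There is also the question of where the count begins. The minimum at the reactant end of the path is a starting point of its own. From there the climb is a 17.6 kcal/mol barrier in electronic energy above the minimum at the reactant end of the path at ωB97M-V/def2-TZVP//B3LYP-D3(BJ)/def2-SVP in the gas phase.

That leaves where the step leads. The path ends with a reaction energy in electronic energy between the minima at the two ends of the path at ωB97M-V/def2-TZVP//B3LYP-D3(BJ)/def2-SVP in the gas phase that comes to -41.4 kcal/mol. The geometry level has a reaction energy in electronic energy between the minima at the two ends of the path at B3LYP-D3(BJ)/def2-SVP in the gas phase that comes to -38.8 kcal/mol. The relaxed molecules show a reaction energy in electronic energy between the separate, relaxed molecules of the two sides at ωB97M-V/def2-TZVP//B3LYP-D3(BJ)/def2-SVP in the gas phase that comes to -41.9 kcal/mol. The blind forecast of -45.0 kcal/mol for the reaction energy in electronic energy between the separate, relaxed molecules of the two sides at ωB97M-V/def2-TZVP//B3LYP-D3(BJ)/def2-SVP in the gas phase was 3.1 kcal/mol too low.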